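Which bonds have to be made in `CS(=O)(=O)[N:4]=[N+:7]=[N-:9].CCO[C:1]#[CH:5]>>CCO[c:1]1[n:9][n:7][n:4](S(C)(=O)=O)[cH:5]1`? I count two: N4-C5 and N9-C1. Nothing breaks outright. N4 carries the methylsulfonyl group. N9 is the terminal nitrogen of the azide chain, and N7 stands in the middle. On the other partner, C1 carries the ethoxy group and C5 carries the hydrogen. So N4 must reach the carbon with the hydrogen, and N9 must reach the carbon with the ethoxy group. I check the product. It has a five-membered ring made of C1, C5, N4, N7 and N9. The ethoxy group stays on C1, and the methylsulfonyl group stays on N4. As drawn, from left to right, this step is a 1,3-dipolar cycloaddition of an azide to an alkyne.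

That settles the atoms. I turn to the energy. The saddle point and the minima on both sides were optimised at B3LYP-D3(BJ)/def2-SVP. Every other level I look at is a single point on those geometries. Two questions stand open. How high is the barrier at the geometry's own level? How far does that number differ from one level to the next?

The setting, unless another is named: electronic energy, B3LYP-D3(BJ)/def2-SVP, the gas phase, with a barrier measured from the separated molecules. The calculation finds a 15.0 kcal/mol barrier above the separated molecules, in electronic energy at B3LYP-D3(BJ)/def2-SVP in the gas phase. For the whole step, I write down a reaction energy of -75.0 kcal/mol between the separate, relaxed molecules of the two sides, in electronic energy at B3LYP-D3(BJ)/def2-SVP in the gas phase.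

Now the dispersion term. I take it out of the energy and leave the basis set in place. The step then has a 21.9 kcal/mol barrier above the separated molecules, in electronic energy at B3LYP/def2-SVP//B3LYP-D3(BJ)/def2-SVP in the gas phase. Its overall balance is a reaction energy of -69.3 kcal/mol between the separate, relaxed molecules of the two sides, in electronic energy at B3LYP/def2-SVP//B3LYP-D3(BJ)/def2-SVP in the gas phase. At B3LYP-D3(BJ)/def2-SVP, in electronic energy, the D3(BJ) dispersion term lowers the barrier, counted from the separated molecules, by 6.9 kcal/mol.

Next I put the dispersion term back and change the basis set. This single point yields a 13.9 kcal/mol barrier above the separated molecules, in electronic energy at B3LYP-D3(BJ)/6-31G(d)//B3LYP-D3(BJ)/def2-SVP in the gas phase. Beside it I note a reaction energy of -75.9 kcal/mol between the separate, relaxed molecules of the two sides, in electronic energy at B3LYP-D3(BJ)/6-31G(d)//B3LYP-D3(BJ)/def2-SVP in the gas phase. Set against B3LYP-D3(BJ)/def2-SVP, B3LYP-D3(BJ)/6-31G(d)//B3LYP-D3(BJ)/def2-SVP lowers the barrier, counted from the separated molecules, by 1.1 kcal/mol; both barriers are in electronic energy in the gas phase.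

Now I change the functional and keep that basis set. Here the step has a 19.6 kcal/mol barrier above the separated molecules, in electronic energy at M06-2X/6-31G(d)//B3LYP-D3(BJ)/def2-SVP in the gas phase. The overall balance comes to a reaction energy of -78.8 kcal/mol between the separate, relaxed molecules of the two sides, in electronic energy at M06-2X/6-31G(d)//B3LYP-D3(BJ)/def2-SVP in the gas phase. Set against B3LYP-D3(BJ)/def2-SVP, M06-2X/6-31G(d)//B3LYP-D3(BJ)/def2-SVP raises the barrier, counted from the separated molecules, by 4.6 kcal/mol; both barriers are in electronic energy in the gas phase.

I go back to the basis set of the geometry, with another functional. I write down a 20.3 kcal/mol barrier above the separated molecules, in electronic energy at ωB97X-D/def2-SVP//B3LYP-D3(BJ)/def2-SVP in the gas phase. For the whole step, this single point has a reaction energy of -81.4 kcal/mol between the separate, relaxed molecules of the two sides, in electronic energy at ωB97X-D/def2-SVP//B3LYP-D3(BJ)/def2-SVP in the gas phase. Set against B3LYP-D3(BJ)/def2-SVP, ωB97X-D/def2-SVP//B3LYP-D3(BJ)/def2-SVP raises the barrier, counted from the separated molecules, by 5.3 kcal/mol; both barriers are in electronic energy in the gas phase.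

One level remains, with another functional and another basis set as well. It gives a 22.5 kcal/mol barrier above the separated molecules, in electronic energy at ωB97M-V/def2-TZVP//B3LYP-D3(BJ)/def2-SVP in the gas phase. Its overall balance is a reaction energy of -73.3 kcal/mol between the separate, relaxed molecules of the two sides, in electronic energy at ωB97M-V/def2-TZVP//B3LYP-D3(BJ)/def2-SVP in the gas phase. Set against B3LYP-D3(BJ)/def2-SVP, ωB97M-V/def2-TZVP//B3LYP-D3(BJ)/def2-SVP raises the barrier, counted from the separated molecules, by 7.5 kcal/mol; both barriers are in electronic energy in the gas phase.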